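I start with what is drawn. The step in front of me is `CO[c:5]1o[cH:9][cH:2][cH:3]1.FC(F)[CH:6]=[O:1]>>CO[C@:5]12O[C@H:9]([CH:2]=[CH:3]1)[O:1][C@@H:6]2C(F)F`. The ring partner `CO[c:5]1[cH:3][cH:2][cH:9]o1` has a methoxy group on C5, and its ring oxygen links C5 to C9. The aldehyde `[O:1]=[CH:6]C(F)F` has a difluoromethyl group on C6. The other aldehyde `CCC[CH:6]=[O:1]` has a propyl group on C6 instead. Two bonds must form, C5-C6 and C9-O1. C6 gains one of them, so the varied group sits directly on a reacting atom. C6-O1 drops to a single bond. C3-C2 rises to a double bond.

What should the group do? The forecaster reasoned that the difluoromethyl group would pull electron density out of the carbonyl. That should lower the carbonyl's empty orbital and make C6 a better acceptor for the furan carbon. A propyl group should do the opposite, and it would raise that orbital. The forecaster expected the difluoromethyl member to have the lower barrier, and it guessed a definite size for the gap.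

I need energies now. Here the level is ωB97M-V/def2-TZVP//B3LYP-D3(BJ)/def2-SVP in the gas phase, energies are told in electronic energy and a barrier is measured from the separated molecules, save where something else is named. On the direction, the blind forecast that the difluoromethyl member would have the lower barrier holds: the barrier in electronic energy above the separated molecules at ωB97M-V/def2-TZVP//B3LYP-D3(BJ)/def2-SVP in the gas phase for the propyl member, 26.7 kcal/mol, is higher than that for the difluoromethyl member, 17.9 kcal/mol. Now the size. The blind forecast of 5.0 kcal/mol for the gap by which the difluoromethyl member would lie below the other, both barriers taken in electronic energy above the separated molecules at ωB97M-V/def2-TZVP//B3LYP-D3(BJ)/def2-SVP in the gas phase, came out 3.8 kcal/mol too small. I write the difference down: the barrier in electronic energy above the separated molecules at ωB97M-V/def2-TZVP//B3LYP-D3(BJ)/def2-SVP in the gas phase of the propyl member lies 8.8 kcal/mol above that of the difluoromethyl member.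

Next I look inside each transition state. The charges are IAO charges and the bond orders are of Wiberg's kind, in the IAO basis, at B3LYP-D3(BJ)/def2-SVP. The group sits on C6. The bond to ask about is C5-C6, and its partner is C9-O1. I weigh the two bonds against each other: at the transition state of the difluoromethyl member, C5-C6 is further along than C9-O1. I repeat that with the other aldehyde: at the transition state of the propyl member, C9-O1 is less advanced than C5-C6. Now the shares of bond change and the charges on the other reacting atoms. The two members are about the same in the share of its change in bond order that C5-C6 has made, the share of its change in bond order that C9-O1 has made, the charge on C5, the charge on C9 and the charge on O1, all at the transition state. That leaves C6, the carbon with the group on it. The charge on C6 at the transition state of the difluoromethyl member, 0.07 e, is more negative than that at the transition state of the propyl member, 0.12 e.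

Where along the path do these saddle points stand? The transition state is central in both members. Where does each step end? The reaction energy in electronic energy between the separate, relaxed molecules of the two sides at ωB97M-V/def2-TZVP//B3LYP-D3(BJ)/def2-SVP in the gas phase for the propyl member, -0.7 kcal/mol, is higher than that for the difluoromethyl member, -6.5 kcal/mol. One more pair of barriers remains. The barrier in electronic energy above the separated molecules at B3LYP-D3(BJ)/def2-SVP in the gas phase for the difluoromethyl member, 14.9 kcal/mol, is lower than that for the propyl member, 24.4 kcal/mol.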